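Look at the drawing before anything else. Take the reaction of the 2-fluorophenyl member: `Fc1ccccc1[C:5]1=[C:6](C(F)(F)F)[C@@H:9]2CC[C@H:1]1[C:7]2=[O:8]>>[O+:8]#[C-:7].Fc1ccccc1[C:5]1=[CH:1]CC[CH:9]=[C:6]1C(F)(F)F`. Its partner in this pair is `[O:8]=[C:7]1[C@H:9]2CC[C@@H:1]1[C:5](c1cccc(F)c1)=[C:6]2C(F)(F)F`. What do you see around the reacting atoms? C7 carries the carbonyl oxygen O8 and bridges C1 and C9. C1 is bonded to C5, and C9 is bonded to C6. C5 and C6 share the ring double bond. C6 carries the trifluoromethyl group, and C5 carries the fluorinated aryl ring.

What happens to this skeleton? C1-C7 and C9-C7 break, and C7 leaves with O8 as carbon monoxide. C1-C5 and C6-C9 each rise to a double bond, C7-O8 rises to a triple bond, and C5-C6 drops to a single bond.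

Now, what differs between the two members? The group on C5, and nothing else. In the 2-fluorophenyl member the fluorine stands on the ring carbon beside the attachment point, and in the 3-fluorophenyl member it stands one carbon along. The varied group sits on C5, next to C1, and C1 loses C1-C7.

That leaves you with open questions. What does shifting the fluorine do to the barrier? What does it do to C1-C7, and what to C9-C7?

Take the barrier now. What follows is electronic energy at ωB97M-V/def2-TZVP on geometries from B3LYP-D3(BJ)/def2-SVP in the gas phase, with each barrier counted from the reactant at its lowest located minimum, wherever nothing else is named. How high is it for each member? From the 3-fluorophenyl member to the 2-fluorophenyl member the barrier in electronic energy above the reactant at its lowest located minimum at ωB97M-V/def2-TZVP//B3LYP-D3(BJ)/def2-SVP in the gas phase goes up by 1.1 kcal/mol, from 37.8 kcal/mol to 38.9 kcal/mol.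

Next, the transition states, one bond at a time. The varied group stands beside C1. The bond to ask about now is C1-C7, with C9-C7 as its partner. How long are they in the 2-fluorophenyl member? C1-C7 at the transition state of the 2-fluorophenyl member, 2.10 Å, and C9-C7, 2.12 Å, are about the same. And in the 3-fluorophenyl member? C9-C7 at the transition state of the 3-fluorophenyl member, 2.12 Å, is longer than C1-C7, 2.08 Å.

How far has each bond come? Bond orders are Wiberg bond orders in the IAO basis, at B3LYP-D3(BJ)/def2-SVP. At the transition state of the 2-fluorophenyl member, C9-C7 and C1-C7 are about equally far along, and C9-C7 and C1-C7 are about equally far along at the transition state of the 3-fluorophenyl member. Set the two members side by side, and the two members are about the same in the C1-C7 distance, the C9-C7 distance, the mean share of their change in bond order that the two breaking bonds have made and the synchronicity, all at the transition state. Where does the saddle point lie on the path? The transition state is central in both members.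

Where does the step end, once carbon monoxide has gone? The reaction energy in electronic energy between the separate, relaxed molecules of the two sides at ωB97M-V/def2-TZVP//B3LYP-D3(BJ)/def2-SVP in the gas phase for the 3-fluorophenyl member, 8.1 kcal/mol, is lower than that for the 2-fluorophenyl member, 9.3 kcal/mol.

Take the two barriers again from the method behind the geometries, and the barrier in electronic energy above the reactant at its lowest located minimum at B3LYP-D3(BJ)/def2-SVP in the gas phase for the 3-fluorophenyl member, 35.4 kcal/mol, and that for the 2-fluorophenyl member, 36.3 kcal/mol, are about the same.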